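`COc1ccc([C@:2]2(C)[CH:1]=[CH:7][O:3]2)cc1`

The bonds to be made and broken all lie among C2, C1, C7 and O3 in `COc1ccc([C@:2]2(C)[CH:1]=[CH:7][O:3]2)cc1>>COc1ccc(/[C:2](C)=[CH:1]/[CH:7]=[O:3])cc1`. As drawn, from left to right, this step is a four-electron ring opening of a 2H-oxete. The reactant holds a four-membered ring whose atoms run C2, C1, C7, O3 and back to C2. C1 and C7 carry the ring's one double bond, and each of them bears a single hydrogen. O3 is an ether oxygen, joined by single bonds to C7 and to C2, and it bears nothing else. C2 is the one saturated carbon of the ring and a stereocentre: beyond its two ring bonds, it bears a methyl group and a para-methoxyphenyl group. The methoxy group stands on the benzene ring opposite the bond to C2, outside the bonds that change. One bond breaks as drawn: O3-C2 breaks, and the ring opens. No bond forms between atoms that were apart in the reactant, and the other three changes are changes of order along the chain that remains. C1-C2 rises to a double bond. C7-C1 drops to a single bond. O3-C7 rises to a double bond. The product is an open-chain unsaturated aldehyde: O3 is now a carbonyl oxygen bound to C7 alone, and C7 is a formyl carbon that keeps its hydrogen. The new alkene joins C1, which bears its hydrogen and the formyl group, to C2, which bears the methyl and aryl groups and is a stereocentre no longer. The double bond is drawn with the aryl group trans to the formyl group.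

Electronic energies in the gas phase, barriers from the reactant at its lowest located minimum; both levels on geometries from B3LYP-D3(BJ)/def2-SVP. -0.7 kcal/mol: by so much this step's barrier moves from B3LYP/def2-SVP, 17.5 kcal/mol, to B3LYP-D3(BJ)/def2-SVP, 16.8 kcal/mol. The 206 steps of its class computed alike show -0.5 kcal/mol in the median for that change, eight of ten between -0.9 kcal/mol and 0.0 kcal/mol: this step lies inside that span. The class's median move, -0.5 kcal/mol, is small: what counts on a next step of this class computed alike is the allowance: the barrier at B3LYP/def2-SVP with the median added came within 0.5 kcal/mol of the barrier at B3LYP-D3(BJ)/def2-SVP in eight of ten or more of these steps. For this step too the sum came within the allowance: 17.0 kcal/mol, 0.2 kcal/mol from its barrier at B3LYP-D3(BJ)/def2-SVP.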